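`COCc1cccc([C:1]#[N+:7][S-:8])c1.Cl[C:6]#[CH:5]>>COCc1cccc(-[c:1]2[n:7][s:8][cH:5][c:6]2Cl)c1`

`COCc1cccc([C:1]#[N+:7][S-:8])c1.Br[C:6]#[CH:5]>>COCc1cccc(-[c:1]2[n:7][s:8][cH:5][c:6]2Br)c1`

The two reactions shown share their class: either one, taken from left to right as drawn, is a 1,3-dipolar cycloaddition of a nitrile sulfide to an alkyne.

The single change between the two reactions is one atom: the chloro member has a chlorine atom where the bromo member has a bromine atom. The left-hand side of each reaction holds two molecules. One is common to both members: a nitrile sulfide in which C1 is triply bonded to N7, N7 carries a positive formal charge and is bonded to S8, S8 carries a negative formal charge, and C1 bears a benzene ring with a methoxymethyl group in the meta position. The other is an alkyne, with C6 triply bonded to C5, and C5 carries a hydrogen atom. The right-hand side of each reaction holds one molecule, with a five-membered ring of three carbons, one nitrogen and one sulfur. For both members, the bonds that the right-hand side has and the left-hand side lacks are C1-C6 and S8-C5. No pair of atoms loses its bond altogether, but the triple bonds C1-N7 and C6-C5 are gone as triple bonds, and each of these atom pairs now stands inside the ring. The formal charges on N7 and S8 are gone as well. The halogen sits directly on C6, an atom whose bonds change: on the left-hand side at one end of the triple bond, on the right-hand side on a ring carbon bonded to C1 and C5.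

Reactants and products keep the structures optimised at B3LYP-D3(BJ)/def2-SVP, at whichever level their energy is computed; gas phase and electronic energy are common to the four reaction energies; either member's reaction energy is a difference between the separate, relaxed molecules of the two sides: right-hand side less left-hand side; reaction energies are ranked with their signs, the more negative being the lower, and not ranked at 1.0 kcal/mol or less apart.

The chloro member has a reaction energy of -75.5 kcal/mol at B3LYP/def2-SVP, the bromo member one of -74.1 kcal/mol; the difference comes to 1.4 kcal/mol, and the lower value belongs to the chloro member.

At B3LYP-D3(BJ)/def2-SVP the reaction energy of the chloro member is -84.1 kcal/mol and that of the bromo member -83.6 kcal/mol: too close to call, the difference being 0.5 kcal/mol.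

Run the bromo member's reaction forwards and the chloro member's backwards, on paper: the energy of that exchange is the bromo member's reaction energy less the chloro member's.

On going from B3LYP/def2-SVP to B3LYP-D3(BJ)/def2-SVP the reaction energy of the chloro member shifts by -8.6 kcal/mol, the one of the bromo member by -9.5 kcal/mol; that takes the difference from +1.4 kcal/mol to +0.5 kcal/mol: a change of 0.9 kcal/mol.

From 281 reactions of this class 363 pairs were formed and counted: by size, reaction energies shift by 8.2 kcal/mol in the median and differences change by 0.3 kcal/mol; eight in ten differences change by no more than 0.9 kcal/mol; a lower member can be named at B3LYP/def2-SVP in 216 pairs: at B3LYP-D3(BJ)/def2-SVP the same member is lower in 176, the other in none, and the call is too close in 40; that count includes this pair.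

Looking ahead to the next pair of this class, take the difference at B3LYP-D3(BJ)/def2-SVP to be its value at B3LYP/def2-SVP: within 0.9 kcal/mol of that value eight times out of ten; in 176 of the 216 ranked pairs the lower member stays the same; the 0.3 kcal/mol of a difference compares with 8.2 kcal/mol for a reaction energy on its own: at least double; what is measured is the change of level, not the error of either level.

The rule, applied to this pair, misses by 0.9 kcal/mol, within the 0.9 kcal/mol allowed; at B3LYP/def2-SVP the lower reaction energy belongs to the chloro member; at B3LYP-D3(BJ)/def2-SVP the call is too close.

How often such an estimate holds was counted on some computed cases of the class; for further cases it may hold less often.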